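`C[S@@:8](=[O:4])[C:2](C)(C)[CH2:3]CC(F)(F)F`

Start at the sulfur, S8: you see a methyl group, a double bond to O4 and a single bond to C2. Two methyl groups sit on C2. Next to it, C3 carries H3 and a trifluoroethyl side chain. Here is the step as drawn: `C[S@@:8](=[O:4])[C:2](C)(C)[CH2:3]CC(F)(F)F>>C[S:8][OH:4].C[C:2](C)=[CH:3]CC(F)(F)F`. The step drawn here, read from left to right, is a sulfoxide syn elimination.

Which bonds change? H3-O4 forms, H3-C3 breaks and C2-S8 breaks, while C3-C2 rises to a double bond and S8-O4 drops to a single bond.

How hard should that be? The forecaster reasoned that the trisubstituted alkene taking shape would favour loss of the C2-S8 bond. It thought that the trifluoroethyl group should make H3 a little easier to transfer. It also expected some cost from eclipsing along C2-C3 with two methyl groups present.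

And where should the step end? The forecaster thought that the trisubstituted alkene should push the energy toward the favourable side. It expected the sulfenic acid to be a weak product that would push the other way. It concluded that the products should lie above the reactant.

So what does the calculation say? Here the level is ωB97M-V/def2-TZVP//B3LYP-D3(BJ)/def2-SVP in the gas phase, energies are told in electronic energy and a barrier is measured from the reactant at its lowest located minimum, save where something else is named. For this saddle point you get a barrier of 33.9 kcal/mol in electronic energy above the reactant at its lowest located minimum at ωB97M-V/def2-TZVP//B3LYP-D3(BJ)/def2-SVP in the gas phase. The blind forecast of 29.0 kcal/mol for the barrier in electronic energy above the reactant at its lowest located minimum at ωB97M-V/def2-TZVP//B3LYP-D3(BJ)/def2-SVP in the gas phase was 4.9 kcal/mol too low.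

What do other levels give for the same structures? On the geometries optimised at B3LYP-D3(BJ)/def2-SVP, the saddle point's and those of the minima on both sides, the barrier in electronic energy above the reactant at its lowest located minimum in the gas phase comes to 21.8 kcal/mol at B3LYP-D3(BJ)/def2-SVP, 29.0 kcal/mol at ωB97X-D/6-311+G(d,p), 33.6 kcal/mol at ωB97X-D/def2-TZVP and 33.9 kcal/mol at ωB97M-V/def2-TZVP. How far does each stand from the level of the geometries? With B3LYP-D3(BJ)/def2-SVP as the reference, ωB97X-D/6-311+G(d,p)//B3LYP-D3(BJ)/def2-SVP gives a barrier, counted from the reactant at its lowest located minimum, that is 7.2 kcal/mol higher, in electronic energy in the gas phase. With B3LYP-D3(BJ)/def2-SVP as the reference, ωB97X-D/def2-TZVP//B3LYP-D3(BJ)/def2-SVP gives a barrier, counted from the reactant at its lowest located minimum, that is 11.8 kcal/mol higher, in electronic energy in the gas phase.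

Now follow the step to its end. The path ends with a reaction energy of 9.2 kcal/mol in electronic energy between the minima at the two ends of the path at ωB97M-V/def2-TZVP//B3LYP-D3(BJ)/def2-SVP in the gas phase. The reference gives a reaction energy of 1.5 kcal/mol in electronic energy between the minima at the two ends of the path at B3LYP-D3(BJ)/def2-SVP in the gas phase. The two products show a reaction energy of 16.9 kcal/mol in electronic energy between the separate, relaxed molecules of the two sides at ωB97M-V/def2-TZVP//B3LYP-D3(BJ)/def2-SVP in the gas phase. The blind forecast of 8.0 kcal/mol for the reaction energy in electronic energy between the separate, relaxed molecules of the two sides at ωB97M-V/def2-TZVP//B3LYP-D3(BJ)/def2-SVP in the gas phase was 8.9 kcal/mol too low.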